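One bond to make and one to break in `C1COC([C:4](C2OCCO2)=[CH:6][CH2:3][N:2]=[N+:5]=[N-:1])O1>>C1COC([C:4](C2OCCO2)([N:1]=[N+:5]=[N-:2])[CH:6]=[CH2:3])O1`: N1-C4 forms and N2-C3 breaks. The step drawn here, read from left to right, is a [3,3]-sigmatropic shift of an allylic azide (Winstein rearrangement). What do you start from? The reactant has a chain of three carbons, C3, C6 and C4. C3 is a methylene carbon, and it carries the azide through N2. Follow the azide outward and you meet N2, N5 and N1, with the formal positive charge on N5 and the formal negative charge on N1. C6 bears one hydrogen; it is joined to C3 by a single bond and to C4 by a double bond. What sits on C4? Two identical rings and no hydrogen. Each ring has five members, two oxygens and three carbons, and C4 is attached to the ring carbon that stands between the two oxygens. Which atoms take part in the change? Count three nitrogens, N1, N5 and N2, and three carbons, C3, C6 and C4. In the carbon chain, C3-C6 rises to a double bond and C6-C4 drops to a single bond. What is new in the product? C4 now bears the azide through N1, beside its two rings and C6, and C3 has become a methylene end with no nitrogen on it. The azide now carries its formal negative charge on N2, the outer nitrogen, and N5 keeps the positive one. Do the two rings take part? As drawn, they stand unchanged on C4 in both structures. Electronic energies in the gas phase, barriers from the reactant at its lowest located minimum; both levels on geometries from B3LYP-D3(BJ)/def2-SVP. From B3LYP-D3(BJ)/def2-SVP to B3LYP-D3(BJ)/def2-TZVP this step's barrier goes from 24.6 kcal/mol to 23.2 kcal/mol: by -1.4 kcal/mol. The 54 steps of its class computed alike show -2.3 kcal/mol in the median for that change, eight of ten between -2.6 kcal/mol and -1.6 kcal/mol: this step lies over the upper end of that span. Add the class's median to a barrier at B3LYP-D3(BJ)/def2-SVP: in eight of ten or more of these steps the sum lay within 0.7 kcal/mol of the barrier at B3LYP-D3(BJ)/def2-TZVP; on a next step of the class allow for as much. This step's own sum, 22.3 kcal/mol, misses its barrier at B3LYP-D3(BJ)/def2-TZVP by 0.9 kcal/mol: more than the allowance; without the median added the miss is 1.4 kcal/mol; this step is one of the 54 steps counted.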